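Trust nothing yet; read the drawing: `F/[C:9](=[CH:2]\CCCC[CH:8]=[CH2:6])[CH:7]=[CH2:3]>>F[C:9]1=[CH:7][CH2:3][CH2:6][C@@H:8]2CCCC[C@H:2]21`. A single fluorine sits on C9. C9 carries a double bond to C2 and a single bond to C7, and C7 in turn carries a double bond to C3, a methylene end. C2 bears one hydrogen and a chain of four methylene groups. That chain runs on to C8, which bears one hydrogen and a double bond to C6, the second methylene end. Nothing else hangs on the reacting atoms, and the reactant holds no ring.

The drawing also tells which bonds must change. Two bonds form: C2-C8 and C3-C6. C9-C7 rises to a double bond. C2-C9, C7-C3 and C8-C6 each drop to a single bond. The fluorine stays on C9. The product as drawn holds two six-membered rings that share one bond. C2 and C8 each become a stereocentre in the product as drawn, and the ring fusion lies at the bond between them.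

The step drawn here, read from left to right, is an intramolecular Diels-Alder reaction.

Energies and distances lie outside the drawing, and for those the calculation must be questioned. Its terms come before any of its numbers: unless the sentence names something else, read every energy as electronic energy at B3LYP-D3(BJ)/def2-SVP in the gas phase and every barrier as measured from the minimum at the reactant end of the path. Likewise, bond orders are Wiberg bond orders in the IAO basis.

Where, then, does the transition state stand? The transition state comes at 46% of the stretch of the path in which the bonds change. What do the two forming bonds, C2-C8 and C3-C6, measure there? Once 46% of the stretch of the path in which the bonds change lies behind, the electronic energy at B3LYP-D3(BJ)/def2-SVP in the gas phase has come to 19.1 kcal/mol above the minimum at the reactant end of the path; C2-C8 measures 2.32 Å (bond order 0.32), C3-C6 measures 2.20 Å (0.39). And how high is the barrier itself? The calculation gives a 19.1 kcal/mol barrier at B3LYP-D3(BJ)/def2-SVP in the gas phase, in electronic energy, above the minimum at the reactant end of the path. Beside it stands a 24.7 kcal/mol barrier at ωB97M-V/def2-TZVP//B3LYP-D3(BJ)/def2-SVP in the gas phase, in electronic energy, above the minimum at the reactant end of the path.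

The path runs in one stage. The ring fusion at C2-C8 in the transition state is trans. How much of their change in bond order do the two forming bonds show at the saddle point? The two forming bonds have made 36% of their change in bond order at the transition state, on average: by that measure (under 40% early, over 60% late) it is early; where it lies on the way, in per cent of the stretch, is another measure.

On the descent, what do C2-C8 and C3-C6 measure, and what is the energy? Once 98% of the stretch of the path in which the bonds change lies behind, the electronic energy at B3LYP-D3(BJ)/def2-SVP in the gas phase has come to 21.5 kcal/mol below the minimum at the reactant end of the path; C2-C8 measures 1.78 Å (bond order 0.89), C3-C6 measures 1.62 Å (0.97). At 98% of that stretch the path is not yet at its end: the energy there lies 14.3 kcal/mol above the minimum at the product end of the path. The step has a -35.8 kcal/mol reaction energy at B3LYP-D3(BJ)/def2-SVP in the gas phase, in electronic energy, between the minima at the two ends of the path.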